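The groups at the reacting atoms can be read off the reaction as drawn, `COC[C:1](=[O:2])/[CH:8]=[CH:4]\[O:3][SiH:9](C)C>>COC/[C:1]([O:2][SiH:9](C)C)=[CH:8]/[CH:4]=[O:3]`. As drawn, from left to right, this step is a 1,5-shift of a silyl group between the two oxygens of a silyl enol ether of a 1,3-dicarbonyl compound.

In the reactant `COC[C:1](=[O:2])/[CH:8]=[CH:4]\[O:3][SiH:9](C)C`, O3 carries the silicon atom Si9, which bears two methyl groups and one hydrogen, and O3 is attached to C4, a carbon with one hydrogen. The other oxygen, O2, is the carbonyl oxygen of a ketone at C1, and C1 carries a methoxymethyl group. C8, also with one hydrogen, links C1 to C4, and C8-C4 is drawn as a double bond with C1 and O3 cis across it. In the product `COC/[C:1](=[CH:8]/[CH:4]=[O:3])[O:2][SiH:9](C)C`, Si9 is bonded to O2, and C4 is the carbon of an aldehyde group. Between these two structures, Si9 passes from O3 to O2: the O2-Si9 bond forms and the O3-Si9 bond breaks. C1-C8 rises to a double bond, C4-O3 rises to a double bond, O2-C1 drops to a single bond and C8-C4 drops to a single bond. In the product, O2 and C4 stand cis across C1-C8.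

Every barrier here is an electronic energy at B3LYP-D3(BJ)/def2-SVP; the geometries are those optimised in the gas phase, and a solvent model enters by single-point energies on them; barriers are heights above the reactant at its lowest located minimum. The barrier of this step is 7.5 kcal/mol in a conductor-like polarizable continuum model of acetonitrile, 7.2 kcal/mol in the SMD (solvation model based on density) continuum model of acetonitrile: the change of model shifts the barrier by -0.3 kcal/mol. In the class as counted, 171 steps, the shift of the barrier has -0.2 kcal/mol as its median and -0.3 kcal/mol to -0.2 kcal/mol as the span of eight in ten; this step belongs to those counted and lies at the lower edge of that span. As for a further step of this class, take 0.2 kcal/mol off the value in the conductor-like model of acetonitrile, and the result estimates that step's barrier in the SMD model of acetonitrile, the margin being 0.1 kcal/mol, the farthest that the span runs from its median; the margin tells how well the one model's barrier can stand in for the other's, nothing on either model's accuracy. This step's barrier by the rule is 7.5 kcal/mol less 0.2 kcal/mol, which is 7.3 kcal/mol; computed in the SMD model of acetonitrile, the barrier is 7.2 kcal/mol, and that leaves 0.1 kcal/mol, inside the margin; with nothing taken off the gap would be 0.3 kcal/mol.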